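The forecaster saw the two structures, the bonds that change, the level and the medium, and it saw no number of the calculation. Partner A is `N[NH:11][NH2:12]`, which bears H12, H11, N11 and N12, and partner B is `[CH2:4]=[C:3]1[CH:1]=[C:2]1[NH2:6]`, which bears C1, C2, C3, C4, N6 and H6. Partner A is a chain of three nitrogens. Partner B carries a three-membered ring with an amino group and an exocyclic methylene end.

What do the drawings demand? Three bonds must break: N11-H11, N12-H12 and N6-H6. Two must form: C4-H12, and H6-H11, which gives dihydrogen. Meanwhile N11-N12 and C3-C1 rise to double bonds, N6-C2 gains double-bond character and C3-C4 and C1-C2 drop to single bonds.

How high should the barrier be? The forecaster reasoned that three bonds would have to break in a cyclic arrangement with no clean pericyclic form. It reasoned that partial bonding would be spread thin at the saddle point. It thought that a bond between two hydrogens starting on nitrogen would add to this difficulty. The forecaster judged the height of the barrier from these points alone.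

What should the saddle point look like? The forecaster reasoned that three bonds breaking at once and a moderate driving force would put the saddle point in the centre of the path. N11-H11 and N6-H6 should each be stretched beyond equilibrium at that point and should still be unbroken. The forecaster gave each of these two bonds a length from that picture.

How high does the climb come out? The level is ωB97M-V/def2-TZVP//B3LYP-D3(BJ)/def2-SVP in the gas phase and the energies are given in electronic energy, unless something else is named; a barrier is counted from the complex of the two partners. Keeping the structures of the saddle point and of the minima on both sides as B3LYP-D3(BJ)/def2-SVP gave them, the barrier in electronic energy above the complex of the two partners in the gas phase is 63.4 kcal/mol at B3LYP-D3(BJ)/def2-SVP, 79.5 kcal/mol at M06-2X/def2-TZVP and 78.3 kcal/mol at ωB97M-V/def2-TZVP. The blind forecast of 38.0 kcal/mol for the barrier in electronic energy above the complex of the two partners at ωB97M-V/def2-TZVP//B3LYP-D3(BJ)/def2-SVP in the gas phase came out 40.3 kcal/mol too low.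

What does each partner pay to reach its shape at the saddle point? The electronic distortion energy of partner A at B3LYP-D3(BJ)/def2-SVP in the gas phase, 72.4 kcal/mol, is larger than that of partner B, 37.7 kcal/mol. Set against these costs stands an electronic interaction energy of -55.1 kcal/mol between the two distorted partners at the transition state at B3LYP-D3(BJ)/def2-SVP in the gas phase.

Where do the hydrogens stand at the saddle point? Along the path the optimised structures have N11-H11 at 1.03 Å at the reactant end of the path and then N11-H11 at 1.90 Å at the transition state. The forecast of 1.30 Å for N11-H11 came out 0.60 Å too short. The other bond in question has N6-H6 at 1.03 Å at the reactant end of the path and then N6-H6 at 1.35 Å at the transition state. The forecast of 1.25 Å for N6-H6 came out 0.10 Å too short, which counts as a hit. The other three bonds of the set stand at H6-H11 at 0.98 Å, C4-H12 at 1.82 Å and N12-H12 at 1.09 Å.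

What moves across the saddle point? The crossing comes with a single imaginary frequency of 1100i cm-1. N6-H6 makes up 50% of the stretching of the several forming and breaking bonds in the imaginary mode, and H6-H11 makes up 39% of the stretching of the several forming and breaking bonds in the imaginary mode. The remaining shares are these: N11-H11 makes up 7% of the stretching of the several forming and breaking bonds in the imaginary mode, C4-H12 makes up 2% of the stretching of the several forming and breaking bonds in the imaginary mode, and N12-H12 makes up 1% of the stretching of the several forming and breaking bonds in the imaginary mode.

How much bonding is present at that point? Bond orders are Wiberg bond orders in the IAO basis and charges are IAO charges, at B3LYP-D3(BJ)/def2-SVP. Around the hydrogens H11 and H6 the saddle point shows an N11-H11 bond order of 0.22 at the transition state, an N6-H6 bond order of 0.41 and an H6-H11 bond order of 0.51. Around H12 it shows an N12-H12 bond order of 0.71 and a C4-H12 bond order of 0.16. The heavy atoms outside the ring show an N11-N12 bond order of 1.44, an N6-C2 bond order of 1.48 and a C3-C4 bond order of 1.50. The ring itself shows a C3-C1 bond order of 1.25 and a C1-C2 bond order of 1.33.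

In what sequence do the bonds move? Along the path the bonds change in one stage. Along the path N12-H12 lags behind N11-H11, and along the path C4-H12 lags behind N6-H6. For the hydrogen H12, along the path N12-H12 and C4-H12 change together.

What distance has each bond covered at the saddle point? N11-H11 has made 76% of its change in bond order at the transition state, H6-H11 has made 52% of its change in bond order, and N6-H6 has made 51% of its change in bond order. On the route of H12, N12-H12 has made 22% of its change in bond order, and C4-H12 has made 17% of its change in bond order. On average the several forming and breaking bonds stand at 44% of their change in bond order, with a synchronicity of 0.73 at the transition state. The blind forecast that the transition state would be central holds: the transition state is central.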